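`COC(=O)[C:2](/[CH:7]=[N:9]/c1cccc(Cl)c1)=[N+:8]=[N-:5]`

Start with what sits where. C2 carries the methyl ester and is also the diazo carbon, bonded to N8, and N8 is bonded to the terminal nitrogen N5. In the drawing N8 has the formal positive charge and N5 the formal negative one. The third neighbour of C2 is the imine carbon C7, which holds one hydrogen and is double-bonded to N9. N9 in turn carries a phenyl ring with a chlorine in the meta position. So a chain of five atoms runs N5, N8, C2, C7, N9, with the aryl group on one end and the bare nitrogen at the other. In the reactant N9 has no bond to N5.

The step as drawn is `COC(=O)[C:2](/[CH:7]=[N:9]/c1cccc(Cl)c1)=[N+:8]=[N-:5]>>COC(=O)[c:2]1[cH:7][n:9](-c2cccc(Cl)c2)[n:5][n:8]1`. The step drawn here, read from left to right, is a ring closure of an alpha-diazoimine to a 1,2,3-triazole.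

No atom is gained or lost: the two sides are isomers. The triazole on the right is a five-membered ring of two carbons and three nitrogens. One bond forms, N9-N5, and it closes the ring. N5 ends up bonded to both N8 and N9. In the ring as drawn, C7-C2 rises to a double bond, and N9-C7 and C2-N8 each drop to a single bond. The ester group stays on C2, the hydrogen stays on C7, and the chlorinated ring stays on N9, and the formal charges of the drawing are gone.

For the numbers from here on, barriers are counted from the minimum at the reactant end of the path; unless something else is named they are given in electronic energy, in the gas phase, at B3LYP-D3(BJ)/def2-SVP. The charges are IAO charges and the bond orders are of Wiberg's kind, in the IAO basis. The atoms to watch are N9 and N5. 2% into the stretch of the path in which the bonds change, the electronic energy at B3LYP-D3(BJ)/def2-SVP in the gas phase stands at 5.6 kcal/mol above the minimum at the reactant end of the path; N9-N5 is 2.64 Å long (bond order 0.11).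

Where does the transition state lie? The transition state lies at 36% of the stretch of the path in which the bonds change. Judged by how far the bond changes have come, the transition state is early. The path has a single stage.

How high is the barrier? The calculation gives a 7.4 kcal/mol barrier in electronic energy above the minimum at the reactant end of the path at B3LYP-D3(BJ)/def2-SVP in the gas phase. Next to it stands a 10.1 kcal/mol barrier in electronic energy above the minimum at the reactant end of the path at ωB97M-V/def2-TZVP//B3LYP-D3(BJ)/def2-SVP in the gas phase.

Where along the path is N9-N5 half made? N9-N5 is half changed at 65% of the stretch of the path in which the bonds change.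

How long is N9-N5 by the close of the stretch? 99% into the stretch of the path in which the bonds change, the electronic energy at B3LYP-D3(BJ)/def2-SVP in the gas phase stands at 7.3 kcal/mol below the minimum at the reactant end of the path; N9-N5 is 1.44 Å long (bond order 1.11). The point at 99% of that stretch is not the path's end: its energy stands 5.8 kcal/mol above the minimum at the product end of the path. The step carries a -13.1 kcal/mol reaction energy in electronic energy between the minima at the two ends of the path at B3LYP-D3(BJ)/def2-SVP in the gas phase.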